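`FC(F)(F)[C:3]#[N+:1][S-:2].[CH2:6]=[CH2:7]`

Notes to self. On the left-hand molecule the trifluoromethyl group sits on C3, C3 is triple-bonded to N1, N1 carries a formal plus charge, and S2 on the other side of N1 carries a formal minus charge. The other partner has only hydrogens on its reacting atoms: C6 and C7 are two methylene ends joined by a double bond. As drawn: `FC(F)(F)[C:3]#[N+:1][S-:2].[CH2:6]=[CH2:7]>>FC(F)(F)[C:3]1=[N:1][S:2][CH2:7][CH2:6]1`.

The step drawn here, read from left to right, is a 1,3-dipolar cycloaddition of a nitrile sulfide to an alkene.

Reading the drawing: C3-C6 forms, S2-C7 forms, and C6-C7 drops to a single bond. C3-N1 is drawn triple on the left and double on the right. The product is a five-membered ring holding one nitrogen and one sulfur.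

This is one saddle point with several ways to quote its height. How high is it in the bare electronic energy? What does each added term do to that number? Where does the step end?

Barriers are counted from the separated molecules; unless something else is named they are given in electronic energy, in the gas phase, at ωB97M-V/def2-TZVP//B3LYP-D3(BJ)/def2-SVP. Bare electronic energy comes first, and the calculation arrives at a barrier in electronic energy above the separated molecules at ωB97M-V/def2-TZVP//B3LYP-D3(BJ)/def2-SVP in the gas phase that comes to 3.3 kcal/mol.

Zero-point energy is the next term, and with it the step has a barrier in electronic energy with zero-point energy above the separated molecules at ωB97M-V/def2-TZVP//B3LYP-D3(BJ)/def2-SVP in the gas phase that comes to 4.6 kcal/mol. Going from electronic energy to electronic energy with zero-point energy at B3LYP-D3(BJ)/def2-SVP in the gas phase raises the barrier, counted from the separated molecules, by 1.3 kcal/mol.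

Enthalpy is the next kind, and for this step the calculation has a barrier in enthalpy above the separated molecules at ωB97M-V/def2-TZVP//B3LYP-D3(BJ)/def2-SVP in the gas phase that comes to 3.9 kcal/mol. Going from electronic energy to enthalpy at B3LYP-D3(BJ)/def2-SVP in the gas phase moves the barrier, counted from the separated molecules, by 0.6 kcal/mol, which counts as about the same. The enthalpy of activation is the heat taken up at constant pressure in going from the starting molecules to the saddle point.

Free energy in the harmonic treatment comes next, with a barrier in free energy (harmonic, 1 atm) above the separated molecules at ωB97M-V/def2-TZVP//B3LYP-D3(BJ)/def2-SVP in the gas phase that comes to 14.9 kcal/mol. Going from electronic energy to free energy (harmonic, 1 atm) at B3LYP-D3(BJ)/def2-SVP in the gas phase raises the barrier, counted from the separated molecules, by 11.6 kcal/mol.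

Swapping in the low-mode treatment after Grimme gives a barrier in free energy (low modes after Grimme, 1 atm) above the separated molecules at ωB97M-V/def2-TZVP//B3LYP-D3(BJ)/def2-SVP in the gas phase that comes to 14.9 kcal/mol. Going from electronic energy to free energy (low modes after Grimme, 1 atm) at B3LYP-D3(BJ)/def2-SVP in the gas phase raises the barrier, counted from the separated molecules, by 11.6 kcal/mol.

Then the standard state. The harmonic treatment now carries a barrier in free energy (harmonic, 1 M) above the separated molecules at ωB97M-V/def2-TZVP//B3LYP-D3(BJ)/def2-SVP in the gas phase that comes to 13.0 kcal/mol. Going from electronic energy to free energy (harmonic, 1 M) at B3LYP-D3(BJ)/def2-SVP in the gas phase raises the barrier, counted from the separated molecules, by 9.7 kcal/mol.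

The treatment after Grimme carries a barrier in free energy (low modes after Grimme, 1 M) above the separated molecules at ωB97M-V/def2-TZVP//B3LYP-D3(BJ)/def2-SVP in the gas phase that comes to 13.0 kcal/mol. Going from electronic energy to free energy (low modes after Grimme, 1 M) at B3LYP-D3(BJ)/def2-SVP in the gas phase raises the barrier, counted from the separated molecules, by 9.7 kcal/mol.

Where the step leads: the path ends with a reaction energy of -61.5 kcal/mol in electronic energy between the minima at the two ends of the path at ωB97M-V/def2-TZVP//B3LYP-D3(BJ)/def2-SVP in the gas phase. The same path also carries a reaction energy of -51.1 kcal/mol in electronic energy between the minima at the two ends of the path at B3LYP-D3(BJ)/def2-SVP in the gas phase.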